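`O=[C:4]1[CH2:6][CH:3]=[C:1](C(F)(F)F)[CH2:2][O:8]1>>O=[C:4]=[O:8].FC(F)(F)[C:1]([CH:3]=[CH2:6])=[CH2:2]`

`O=[C:4]1[CH2:6][CH:3]=[C:1](c2ccc(F)cc2)[CH2:2][O:8]1>>O=[C:4]=[O:8].Fc1ccc([C:1]([CH:3]=[CH2:6])=[CH2:2])cc1`

Each of the two reactions drawn here, read from left to right, is a retro-hetero-Diels-Alder loss of carbon dioxide from a 3,6-dihydro-2-pyranone to a diene.

The ring is common to the trifluoromethyl member and the 4-fluorophenyl member: six ring atoms, five of them carbon and one oxygen, with a cyclic ester group and one carbon-carbon double bond. In both members, C4 carries the carbonyl oxygen and is bonded to the ring oxygen O8 and to the methylene carbon C6. C6 is joined to C3, C3 is double-bonded to C1, C1 is joined to the methylene carbon C2, and C2 closes the ring at O8. Two bonds break, C6-C4 and C2-O8, and no bond forms. As drawn, C6-C3 rises to a double bond, C1-C2 rises to a double bond, O8-C4 rises to a double bond, and C3-C1 drops to a single bond. The one group that differs stands on C1: a trifluoromethyl group in the trifluoromethyl member, a 4-fluorophenyl group in the 4-fluorophenyl member. C1 belongs to neither breaking bond; it stands directly next to C2, one end of the bond C2-O8 that breaks. Each reaction gives carbon dioxide, which holds C4, O8 and the carbonyl oxygen, and a diene with the carbon chain C2, C1, C3, C6, the differing group remaining on C1.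

Gaps of 1.0 kcal/mol or less are left uncalled; no structure is optimised anew for the other kind of energy: geometries and harmonic frequencies are those of B3LYP-D3(BJ)/def2-SVP; the level and the medium stay the same throughout: B3LYP-D3(BJ)/def2-SVP, in the gas phase; for either member a barrier is the height above the reactant at its lowest located minimum; a free energy here means 298.15 K and an ideal gas at 1 atm for every molecule.

In electronic energy the barrier is 42.2 kcal/mol for the trifluoromethyl member and 41.0 kcal/mol for the 4-fluorophenyl member; the 4-fluorophenyl member's is the lower by 1.2 kcal/mol.

The trifluoromethyl member's barrier stands at 39.2 kcal/mol and the 4-fluorophenyl member's at 38.8 kcal/mol in free energy, a gap of 0.4 kcal/mol: too close to call.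

The barriers move by -3.0 kcal/mol for the trifluoromethyl member and by -2.2 kcal/mol for the 4-fluorophenyl member between electronic energy and free energy; with its sign, as the 4-fluorophenyl member's barrier less the trifluoromethyl member's, the gap reads -1.2 kcal/mol and then -0.4 kcal/mol: a move of 0.8 kcal/mol.

With 387 pairs of 306 reactions of this class counted, a barrier's move has a median size of 2.1 kcal/mol, a gap's move one of 0.5 kcal/mol, and eight of ten gaps move by no more than 1.1 kcal/mol; of the 267 pairs whose gap is called in electronic energy, the order in free energy is the same in 242, the reverse in 1 and too close to call in 24; this pair is one of those counted.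

For a further pair of this class, take the gap in electronic energy as the estimate of the gap in free energy, usually to within 1.1 kcal/mol; a single barrier is another matter: its median move, 2.1 kcal/mol, is at least twice the gap's, 0.5 kcal/mol; what is counted is what the change of the kind of energy does to a pair's gap, not the error of the harmonic treatment.

For this pair the gap's move is 0.8 kcal/mol: within the 1.1 kcal/mol that covers eight cases of ten; the order of the two is called in electronic energy and too close to call in free energy.

How often such an estimate holds was counted on some computed cases of the class; for further cases it may hold less often.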